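`C[N-:1][N+:7]#[C:3]C(F)(F)F.c1coc(C[C:6]#[CH:9])n1`

C3-C9 and N1-C6 are the two bonds that have to be made in `C[N-:1][N+:7]#[C:3]C(F)(F)F.c1coc(C[C:6]#[CH:9])n1>>C[n:1]1[n:7][c:3](C(F)(F)F)[cH:9][c:6]1Cc1ncco1`, and no bond has to be broken outright. The step drawn here, read from left to right, is a 1,3-dipolar cycloaddition of a nitrile imine to an alkyne. The nitrile imine `C[N-:1][N+:7]#[C:3]C(F)(F)F` has a reacting chain that runs N1, N7, C3. N1 carries the formal negative charge and a methyl group, N7 carries the formal positive charge, and C3, joined to N7 by a triple bond, bears a trifluoromethyl group. The alkyne `[CH:9]#[C:6]Cc1ncco1` has its triple bond between C6 and C9. C9 is the terminal carbon and carries one hydrogen. C6 carries a methylene group, and this methylene links the alkyne to an oxazole, a five-membered ring with one oxygen and one nitrogen, at the ring carbon that lies between those two heteroatoms. The product `C[n:1]1[n:7][c:3](C(F)(F)F)[cH:9][c:6]1Cc1ncco1` is a neutral pyrazole whose five-membered ring holds N1, N7, C3, C9 and C6 in that order. The new bonds pair the methyl-bearing N1 with the methylene-bearing C6, and the trifluoromethyl-bearing C3 with the hydrogen-bearing C9. In a Kekulé drawing of this ring, C3-N7 drops to a double bond and C9-C6 drops to a double bond. The two formal charges of the left side have no counterpart in the product. Electronic energies in the gas phase are used throughout; both levels are run on one set of geometries, from B3LYP-D3(BJ)/def2-SVP; each reaction energy is taken between the separate, relaxed molecules of the two sides. For this step the calculation gives a reaction energy of -117.3 kcal/mol at M06-2X/def2-TZVP and of -120.8 kcal/mol at ωB97M-V/def2-TZVP; that is a shift of -3.5 kcal/mol. Over 384 counted steps of this class, the same change of level shifts the reaction energy by -4.0 kcal/mol in the median, by -5.1 kcal/mol to -3.1 kcal/mol in eight of ten; this step, one of those counted, lies inside that span. On a further step of the class, the class's rule gives that step's reaction energy at ωB97M-V/def2-TZVP as the one at M06-2X/def2-TZVP less 4.0 kcal/mol; 1.1 kcal/mol is the margin, as far as that span reaches from the median; that margin is on the change of level alone. Applied to this step, the rule turns -117.3 kcal/mol into -121.3 kcal/mol (less 4.0 kcal/mol); the calculation at ωB97M-V/def2-TZVP has -120.8 kcal/mol; the two values lie 0.5 kcal/mol apart, inside the margin.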